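The forecaster thought first of the two carbon-sulfur bonds in the five-membered ring. The step as drawn is `C[C@@H:3]1[C:5](C2OCCO2)=[CH:6][CH2:2][S:1]1(=O)=O>>C/[CH:3]=[C:5](\C1OCCO1)[CH:6]=[CH2:2].O=[S:1]=O`. As drawn, from left to right, this step is a cheletropic loss of sulfur dioxide from a 3-sulfolene to a diene.

What can be read off the drawing alone? The ring runs from S1 through C3, C5, C6 and C2 back to S1, and the sulfur carries two oxygens. C3 bears a methyl group, C5 bears the dioxolane ring, and C2 carries only hydrogens beyond its ring bonds. C3-S1 and C2-S1 break, C5-C6 drops to a single bond, and C3-C5 and C6-C2 each rise to a double bond.

How high should the barrier be? The forecaster reasoned that the height would come from two carbon-sulfur bonds stretching at once, mistaking them for short, stiff bonds when they are the longest in the ring and relatively weak. The dioxolane ring on C5 would hardly disturb those bonds.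

How far should each bond stretch? The forecaster reasoned that the methyl group on C3 would stabilize partial radical or cationic character at that carbon as its bond to sulfur lengthened. It expected C3-S1 to be the longer bond at the transition state and the bond from the unsubstituted C2 to stretch less.

Where on the path should the transition state sit? The forecaster judged that it would lie midway between reactant and products, with both bonds stretched and the diene partly formed.

Now the height of the climb. Throughout, energies are given in electronic energy at ωB97X-D/def2-SVP//B3LYP-D3(BJ)/def2-SVP in the gas phase, unless something else is named, and a barrier is counted from the minimum at the reactant end of the path. The path runs in one stage, and its saddle point has a single imaginary frequency of 301i cm-1. The calculation arrives at a barrier in electronic energy above the minimum at the reactant end of the path at ωB97X-D/def2-SVP//B3LYP-D3(BJ)/def2-SVP in the gas phase that comes to 26.9 kcal/mol. The blind forecast of 31.0 kcal/mol for the barrier in electronic energy above the minimum at the reactant end of the path at ωB97X-D/def2-SVP//B3LYP-D3(BJ)/def2-SVP in the gas phase lies 4.1 kcal/mol over the calculated value. Beside the climb stands a reaction energy in electronic energy between the minima at the two ends of the path at ωB97X-D/def2-SVP//B3LYP-D3(BJ)/def2-SVP in the gas phase that comes to 6.6 kcal/mol.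

What happens to the two carbon-sulfur bonds? The reactant has C3-S1 at 1.86 Å at the reactant end of the path and C2-S1 at 1.84 Å. The optimised structure on the pass then has C3-S1 at 2.36 Å at the transition state, and the forecast of 2.45 Å for C3-S1 is 0.09 Å longer than the calculated value and counts as a hit. The other bond stands with C2-S1 at 2.29 Å, and the forecast of 2.28 Å for C2-S1 is 0.01 Å shorter than the calculated value and counts as a hit.

How far has the whole change come at the pass? For this question, by bond order is meant the Wiberg bond order in the IAO basis, by charge the IAO charge, at B3LYP-D3(BJ)/def2-SVP. The two breaking bonds show a C3-S1 bond order of 0.31 at the transition state and a C2-S1 bond order of 0.36. In the carbon chain the computed structure has a C3-C5 bond order of 1.35, a C6-C2 bond order of 1.38 and a C5-C6 bond order of 1.46. The sulfur goes from 1.90 e on S1 at the reactant end of the path to 1.50 e on S1 at the transition state. C3 goes from -0.28 e on C3 at the reactant end of the path to -0.14 e on C3 at the transition state, and C2 goes from -0.44 e on C2 at the reactant end of the path to -0.33 e on C2 at the transition state. C3-S1 has covered 57% of the way to its product bond order, and C2-S1 has covered 52% of the way to its product bond order. C3-S1 and C2-S1 are about equally far along at the transition state. On average the two breaking bonds stand at 55% of their change in bond order at the transition state, and the blind forecast that the transition state would be central holds: this is a central transition state.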